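Study note on one step: `CC(C)(C1CC1)[C:5]#[CH:3].C[BH:6]C>>CC(C)(C1CC1)[C:5](=[CH2:3])[B:6](C)C`.

The forecaster's first thought on seeing these structures was that boron would land on the more substituted carbon C5 and that this sense of addition should be the less favourable one. The step drawn here, read from left to right, is a hydroboration of an alkyne by a free monomeric borane, boron and hydrogen adding to one side over four centres. Partner A is `[CH:3]#[C:5]C(C)(C)C1CC1`, which bears C3 and C5, and partner B is `C[BH:6]C`, which bears H6 and B6.

Reading the drawing: C3 is the terminal alkyne carbon, and C5 carries a quaternary carbon with two methyl groups and a cyclopropyl ring. Boron in partner B carries two methyl groups and H6. Two bonds form, C5-B6 and C3-H6, and one breaks, B6-H6. In the product C3 is a methylene end bearing the former H6, and C5 bears the dimethylboryl group next to that same quaternary carbon.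

Back to the forecaster's reasoning. It pictured the empty boron orbital meeting the alkyne in a pi complex at the reactant end. The forecaster reasoned that this sense of addition and the methyl groups on boron should raise the barrier from that complex. The forecaster argued that boron should bind the alkyne first, so C5-B6 should be well formed at the saddle point. Hydride transfer was thought to come late, so B6-H6 should stay only slightly stretched. The forecaster concluded that the transition state should be early.

Now the calculation. For the energies, unless something else is named, an energy here is an electronic energy at M06-2X/def2-TZVP on geometries from B3LYP-D3(BJ)/def2-SVP in the gas phase, and a barrier is counted from the complex of the two partners.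

How high is the climb from the complex? In the calculation, the barrier in electronic energy above the complex of the two partners in the gas phase, always with the saddle point and the minima on both sides as optimised at B3LYP-D3(BJ)/def2-SVP, comes to 7.3 kcal/mol at B3LYP-D3(BJ)/def2-SVP, 10.8 kcal/mol at B3LYP/6-31G(d), 7.8 kcal/mol at B3LYP-D3(BJ)/6-31G(d), 8.5 kcal/mol at ωB97X-D/6-311+G(d,p) and 7.9 kcal/mol at M06-2X/def2-TZVP. The blind forecast of 13.0 kcal/mol for the barrier in electronic energy above the complex of the two partners at M06-2X/def2-TZVP//B3LYP-D3(BJ)/def2-SVP in the gas phase came out 5.1 kcal/mol too high.

And the whole step, from one end to the other? The computed path has a reaction energy of -36.2 kcal/mol in electronic energy between the minima at the two ends of the path at M06-2X/def2-TZVP//B3LYP-D3(BJ)/def2-SVP in the gas phase. Along the path the bonds change in one stage.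

On to the distances, starting with the bond to boron. The path ends with C5-B6 measuring 1.58 Å at the product end of the path. The optimised saddle point has C5-B6 measuring 1.94 Å at the transition state. The forecast of 1.75 Å for C5-B6 came out 0.19 Å too short.

Then the bond that breaks. The path starts with B6-H6 measuring 1.22 Å at the reactant end of the path. The saddle point has B6-H6 measuring 1.23 Å at the transition state. The forecast of 1.30 Å for B6-H6 came out 0.07 Å too long, which counts as a hit.

Then the remaining forming bond. The saddle point has C3-H6 measuring 1.97 Å, set beside C3-H6 measuring 1.10 Å at the product end of the path.

Which way do the electrons run between the two molecules? Start from the frontier orbitals: the gap from the HOMO of partner B to the LUMO of partner A at B3LYP-D3(BJ)/def2-SVP, 9.5 eV, is larger than the gap from the HOMO of partner A to the LUMO of partner B at B3LYP-D3(BJ)/def2-SVP, 6.6 eV. For the charges, charges are IAO charges and bond orders are Wiberg bond orders in the IAO basis, at B3LYP-D3(BJ)/def2-SVP. At the saddle point, partner A has given up 0.25 e of charge at the transition state, and partner B has taken up 0.25 e of charge at the transition state. Boron shows 0.22 e on B6 at the reactant end of the path and 0.03 e on B6 at the transition state. The terminal carbon shows -0.24 e on C3 at the reactant end of the path and -0.11 e on C3 at the transition state.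

What does it cost each molecule to get into the shape of the saddle point? The electronic distortion energy of partner B at B3LYP-D3(BJ)/def2-SVP in the gas phase, 16.7 kcal/mol, is larger than that of partner A, 6.4 kcal/mol. Against that cost stands an electronic interaction energy of -20.6 kcal/mol between the two distorted partners at the transition state at B3LYP-D3(BJ)/def2-SVP in the gas phase.

Now the question of how far each bond has come. The transition state carries a C5-B6 bond order of 0.42 at the transition state, a C3-H6 bond order of 0.07 and a B6-H6 bond order of 0.83. Beside them stands a C5-C3 bond order of 2.40. Measured against the two ends of the path, C5-B6 stands at 41% of its change in bond order, C3-H6 stands at 7% of its change in bond order and B6-H6 stands at 14% of its change in bond order. At the transition state, C5-B6 is further along than B6-H6, and at the transition state, C3-H6 is less advanced than C5-B6. The three forming and breaking bonds have made 21% of their change in bond order on average at the transition state, and the same structure has a synchronicity of 0.52 at the transition state. The blind forecast that the transition state would be early holds: the saddle point is early.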